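`N#C[C:9]1=[C:6](C#N)[C@H:11]2[CH:1]=[CH:10][C@@H:4]1[CH2:7][CH2:8]2`

A cyano group sits on C9 and another on C6, the two carbons of one drawn double bond. C6 is bonded to the bridgehead C11 and C9 to the bridgehead C4, so each cyano-bearing carbon stands right next to a bridgehead. No group sits on C7 or C8: these two are plain methylene carbons, and they link C4 and C11 as the third bridge. The remaining bridge is C10 and C1, joined by a second drawn double bond, with only hydrogen on each carbon.

The step as drawn: `N#C[C:9]1=[C:6](C#N)[C@H:11]2[CH:1]=[CH:10][C@@H:4]1[CH2:7][CH2:8]2>>N#C[c:9]1[c:6](C#N)[cH:11][cH:1][cH:10][cH:4]1.[CH2:7]=[CH2:8]`. Two bonds break, C11-C8 and C4-C7. C7-C8 rises to a double bond, and the six carbons C9, C6, C11, C1, C10 and C4 are left as the ring of `N#Cc1ccccc1C#N`, with `C=C` as the second product. The step drawn here, read from left to right, is a retro-Diels-Alder loss of an alkene from a bicyclooctadiene to an arene.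

Now what one would expect from these structures alone. The forecaster reasoned that the new arene ring and a small stable alkene would make a large driving force. A fragmentation that strongly exothermic should have its transition state shifted toward the reactant, so the transition state should be early. The forecaster judged that no substituent would differentiate C11-C8 from C4-C7. Both bonds should then stretch in concert and break together, on a path with a single stage and no intermediate. The forecaster argued that the growing arene would make the barrier easier than in a plain cycloreversion, and that the cyano groups might lower it a bit further.

On to the path. Barriers are counted from the minimum at the reactant end of the path; unless something else is named they are given in electronic energy, in the gas phase, at B3LYP-D3(BJ)/def2-SVP. By bond order is meant the Wiberg bond order in the IAO basis.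

How high is the climb? The calculation gives a barrier in electronic energy above the minimum at the reactant end of the path at ωB97M-V/def2-TZVP//B3LYP-D3(BJ)/def2-SVP in the gas phase that comes to 36.2 kcal/mol. Beside it stands a barrier in electronic energy above the minimum at the reactant end of the path at B3LYP-D3(BJ)/def2-SVP in the gas phase that comes to 30.2 kcal/mol. The blind forecast of 34.0 kcal/mol for the barrier in electronic energy above the minimum at the reactant end of the path at B3LYP-D3(BJ)/def2-SVP in the gas phase came out 3.8 kcal/mol too high.

Where does the transition state lie? The transition state lies at 45% of the stretch of the path in which the bonds change. The blind forecast that the transition state would be early does not hold: the two breaking bonds have made 52% of their change in bond order at the transition state, on average: by that measure (under 40% early, over 60% late) it is central; where it lies on the way, in per cent of the stretch, is another measure.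

Do C11-C8 and C4-C7 change together or one after the other? The blind forecast that the two bonds would change together along the path holds: along the path C4-C7 and C11-C8 change together. At the transition state, C4-C7 and C11-C8 are about equally far along.

The bonds to watch along the way are C11-C8 and C4-C7. 50% into the stretch of the path in which the bonds change, the electronic energy at B3LYP-D3(BJ)/def2-SVP in the gas phase stands at 29.8 kcal/mol above the minimum at the reactant end of the path; C11-C8 is 2.16 Å long (bond order 0.39), C4-C7 is 2.16 Å long (0.39). Stay with C4-C7 and C11-C8 for the next point. 99% into that stretch the energy stands at 10.8 kcal/mol; C11-C8 is 2.63 Å long (bond order 0.05), C4-C7 is 2.63 Å long (0.05).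

The point at 99% of that stretch is not the path's end: its energy stands 12.3 kcal/mol above the minimum at the product end of the path. The step comes out with a -1.5 kcal/mol reaction energy in electronic energy between the minima at the two ends of the path at B3LYP-D3(BJ)/def2-SVP in the gas phase. At this level and between these minima, the products lie higher in energy than the forecast of a strongly exothermic step would put them.

How many stages does the path have? The blind forecast that the path would run in one stage holds: the path has a single stage. B3LYP-D3(BJ)/def2-SVP puts this step's reaction energy too low: on the same geometries ωB97M-V/def2-TZVP gives +2.1 kcal/mol. Whether the step is uphill or downhill therefore depends on the level.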